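`Br[c:6]1[cH:2][cH:5]o[cH:9]1.CO/[CH:7]=[CH:1]/C=O`

Student: When someone quotes the barrier of this cycloaddition, which number do they mean?

Tutor: Let us begin with the ring of six reacting atoms at the transition state: C5, C2, C6 and C9 from one partner, C7 and C1 from the other. The whole change is `Br[c:6]1[cH:2][cH:5]o[cH:9]1.CO/[CH:7]=[CH:1]/C=O>>CO[C@H:7]1[C@H:9]2O[C@H:5]([CH:2]=[C:6]2Br)[C@@H:1]1C=O`. The four-carbon partner is `Br[c:6]1[cH:2][cH:5]o[cH:9]1`, a five-membered ring with an oxygen atom between C5 and C9 and a bromine atom on C6. The two-carbon partner is `CO/[CH:7]=[CH:1]/C=O`, in which C7 carries the methoxy group and C1 the aldehyde group. Two bonds form, C5-C1 and C9-C7. C1-C7 drops to a single bond, and so do C5-C2 and C6-C9, while C2-C6 rises to a double bond. The saddle point is endo, with the aldehyde's carbonyl group s-cis to the reacting C1-C7 double bond.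

That is all the drawing tells us. How high is the climb to this one saddle point, and from where is it counted? Does the answer depend on the level at which the same geometries are evaluated?

A convention comes before any energy: unless something else is named, an energy here is an electronic energy at ωB97M-V/def2-TZVP on geometries from B3LYP-D3(BJ)/def2-SVP in the gas phase, and a barrier is counted from the separated molecules. For this cycloaddition the calculation gives a barrier of 25.8 kcal/mol in electronic energy above the separated molecules at ωB97M-V/def2-TZVP//B3LYP-D3(BJ)/def2-SVP in the gas phase.

Now the starting point of the count. What does the same saddle point look like from another zero? There we find a barrier of 29.7 kcal/mol in electronic energy above the complex of the two partners at ωB97M-V/def2-TZVP//B3LYP-D3(BJ)/def2-SVP in the gas phase.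

Next the level of theory, with the structures kept as they are. Set side by side, on the geometries optimised at B3LYP-D3(BJ)/def2-SVP, the saddle point's and those of the minima on both sides, the barrier in electronic energy above the separated molecules in the gas phase comes to 21.4 kcal/mol at B3LYP-D3(BJ)/def2-SVP, 18.2 kcal/mol at PBE0-D3(BJ)/def2-SVP, 28.5 kcal/mol at ωB97X-D/def2-TZVP and 25.8 kcal/mol at ωB97M-V/def2-TZVP. Against the level of the geometries themselves, going from B3LYP-D3(BJ)/def2-SVP to PBE0-D3(BJ)/def2-SVP//B3LYP-D3(BJ)/def2-SVP, in electronic energy in the gas phase, lowers the barrier, counted from the separated molecules, by 3.2 kcal/mol. In the other direction, going from B3LYP-D3(BJ)/def2-SVP to ωB97X-D/def2-TZVP//B3LYP-D3(BJ)/def2-SVP, in electronic energy in the gas phase, raises the barrier, counted from the separated molecules, by 7.1 kcal/mol.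

Finally, back to the two zeros, this time at the geometry's own level: counted from the complex of the two partners the barrier in electronic energy at B3LYP-D3(BJ)/def2-SVP in the gas phase is 6.3 kcal/mol higher than counted from the separated molecules. Keep basis-set superposition in mind: with a double-zeta basis, partners that sit close use each other's basis functions, so the complex and the saddle point both come out a few kcal/mol too low relative to the separated molecules.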